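`O=S1(=O)C[C:4](=[O:7])c2ccccc2N1Cc1ccccc1.[FeH2:8]<-1<-2(<-[C-]#[O+])<-[P:3](C(C)C)(C(C)C)CC[NH:5]1CC[P:2]2(C(C)C)C(C)C>>[FeH+:8]<-1<-2(<-[NH:5](CC[P:2]1(C(C)C)C(C)C)CC[P:3]2(C(C)C)C(C)C)<-[C-]#[O+].O=S1(=O)C[C@H:4]([O-:7])c2ccccc2N1Cc1ccccc1`

The walk begins at the benzyl group on the ring nitrogen. That nitrogen is bonded to the sulfonyl sulfur and to a fused benzene ring, and from the sulfur a methylene leads to the carbonyl carbon C4, which bears O7 and joins the benzene ring to close the ring. The two drawn molecules make up one complex at the start. In the metal partner N5 carries H5, and Fe8 carries the hydrides H8a and H8b. At the start Fe8 bears carbon monoxide and an amine pincer with two diisopropylphosphino arms. This is a single step of the cycle, from a complex treated as already formed. By the drawing, C4-H8b forms while Fe8-H8b breaks. As drawn, the step is a hydride transfer from iron to a carbonyl carbon, which gives an ion pair. The complex was taken as a singlet throughout. Behind both energies and geometries stands the neural network potential OrbMol v2. The electronic energies include no zero-point energy, and a hydrogen moves in this step.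

The forecaster saw the structures, the type of step, the method and a remark on the start, and no number. The forecaster took the hydrides H8a and H8b as each weakening the other's bond to iron, which made H8b strongly hydridic, while the phosphine arms and the amine kept the metal donating despite the drain from carbon monoxide. The sulfonyl group and the aryl ring were taken to make C4 electrophilic and to stabilise the developing alkoxide on O7. H5 was pictured giving O7 a hydrogen bond that strengthened as charge built, offsetting much of the cost of separating charge in the gas phase. The isopropyl groups and the pyramidalisation at C4 kept the barrier from vanishing, yet it was judged low. The ion pair, held by Coulomb attraction and that hydrogen bond, with H8a helping at the open site, was judged mildly downhill. From this mild exothermicity the forecaster reasoned that the saddle point came somewhat early, with the iron-hydride bond only partly stretched and the new carbon-hydrogen contact still long.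

The transferring hydrogen H8b comes first. At the transition state C4-H8b is 1.62 Å. For C4-H8b in the transition state the guess was 1.68 Å, 0.06 Å too long. Fe8-H8b measures 1.67 Å in the transition state. The guess for Fe8-H8b in the transition structure, 1.63 Å, ended up 0.04 Å too short. The ketone and the amine come next. O7···H5 is 1.81 Å at the saddle point. At the saddle point N5-H5 reads 1.03 Å. O7-C4 is 1.25 Å at the saddle. The remaining contacts lie around the metal. Fe8-H8a is 1.53 Å in the transition structure. Fe8-P2 is 2.21 Å at the saddle point, and Fe8-P3 is 2.22 Å at the saddle. OrbMol v2 approximates ωB97M-V/def2-TZVPD; a small network trained at this level on similar steps corrected the electronic energies. Bond lengths at the start and the end are left out, as too few were checked. Numbers mean gas-phase electronic energy, counted from the starting minimum. The step crosses a 10.2 kcal/mol barrier. The start is one located arrangement of the partners, in one conformer, which need not be the lowest. For the barrier the guess stood at 9.0 kcal/mol, 1.2 kcal/mol too low. Counted from the start, the final form is 3.9 kcal/mol higher. For the end minus the start the forecast came to -4.0 kcal/mol, 7.9 kcal/mol too low. The final form sits behind a return barrier of 6.3 kcal/mol. The drawing leaves it out, but at the end H8b is still held by Fe8 as well. At the end H5 is still on N5 and holds O7, and the two ions lie together as a pair.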